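What does this step do to the molecule, bond by bond, and how far should I correct the number that comes with it?

Read the groups at the reacting atoms from the drawing: `C[C@:2]12[N:6]=[N:8][C@H:11]([N:5]=[N:7]1)[C:9](C)=[C:1]2CO>>C[c:2]1[n:6][n:8][cH:11][c:9](C)[c:1]1CO.[N:5]#[N:7]`. The step drawn here, read from left to right, is a retro-Diels-Alder loss of dinitrogen from the bicyclic adduct of an azine and an alkyne.

The left side is one bicyclic molecule with C2 and C11 as its bridgeheads, linked by three bridges of two atoms each: N6-N8, N7-N5 and C1-C9. Each bridge is drawn with a double bond. C2 carries a methyl group and C11 carries a hydrogen. Next to them, C1 bears a hydroxymethyl group and C9 bears a methyl group. Both bridgeheads are drawn as stereocentres on the left, and neither is one on the right.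

The right side holds two molecules. One is a six-membered aromatic ring made of C2, N6, N8, C11, C9 and C1, with its two nitrogens adjacent. The other is dinitrogen, made of N5 and N7.

Gone on the product side are C2-N7 and N5-C11, the two bonds that tie the N7-N5 bridge to the bridgeheads. No new bond joins atoms that were unbonded on the left. N7-N5 rises to a triple bond. C2-N6, C2-C1, C11-N8 and C11-C9 gain double-bond character in the aromatic ring, where N8-N6 and C1-C9 are ring bonds as well.

Throughout this class one molecule becomes two; everything here is at B3LYP-D3(BJ)/def2-SVP in the gas phase, the geometries and harmonic frequencies too; each reaction energy is the difference between the separate, relaxed molecules of the two sides: what the product side has, less what the reactant side has. In electronic energy the reaction energy is -57.3 kcal/mol, with zero-point energy -59.7 kcal/mol: this step's correction comes to -2.4 kcal/mol. The correction is a change in zero-point energy, the energy that every vibration keeps even at absolute zero: where one molecule splits, some of its vibrations turn into translation and rotation of the two parts, which takes from the product side's zero-point energy. Leaving the class aside and counting all 8,900 computed steps in which one molecule becomes two, none larger than 27 non-hydrogen atoms, -3.7 kcal/mol is the median correction, and from -5.0 kcal/mol to -2.4 kcal/mol lie four in five; for any such step of a class not counted here the rule by the count of molecules says: take 3.7 kcal/mol off its electronic reaction energy; margin 1.3 kcal/mol. Taken by itself, this class has 54 counted steps with a median correction of -2.4 kcal/mol, and -2.5 kcal/mol to -2.2 kcal/mol holds four in five; this step lies inside that range. The class's rule gives a further step's reaction energy with zero-point energy as its electronic reaction energy less 2.4 kcal/mol, and its margin is 0.2 kcal/mol, that range's farthest reach from its median, which covers at least four in five of the counted steps; what the margin covers is the correction's spread, not the error of a reaction energy. The rule by the count of molecules, worked on this step, gives -61.0 kcal/mol where the calculation has -59.7 kcal/mol: 1.3 kcal/mol apart, inside that rule's margin of 1.3 kcal/mol. With the class's median, -57.3 kcal/mol less 2.4 kcal/mol, the estimate for this step, -59.7 kcal/mol, meets the computed value to the tenth; here the class's rule comes nearer.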